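We start at the reactant end of the path, with two separate molecules on the board and every bond as it is drawn. Here is the step, left to right: `CC(=O)/[C:3](C)=[S+:4]/[O-:6].c1coc(C[C:2]#[CH:1])n1>>CC(=O)[C@@:3]1(C)[S:4][O:6][C:2](Cc2ncco2)=[CH:1]1`.

As drawn, from left to right, this step is a 1,3-dipolar cycloaddition of a sulfine (a thiocarbonyl oxide) to an alkyne. This sulfine has two forms, and this step starts from the one with the larger group on carbon across from the oxygen; its barrier and reaction energy count from that form alone.

Let us read the left side slowly. C3 carries a methyl group and an acetyl group, and it is double-bonded to S4. S4 bears a formal positive charge and is joined to O6, which bears a formal negative charge. In the other molecule, C1 is the terminal alkyne carbon with its hydrogen. C2 is the inner alkyne carbon, and it carries a methylene arm that leads to a five-membered ring of carbon, nitrogen and oxygen atoms. That ring has no labels and is drawn alike on both sides of the arrow.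

Now the right side. Two bonds form: C3-C1 and O6-C2. C3-S4 drops to a single bond, and C1-C2 goes from a triple bond on the left to a double bond on the right. Going round the new five-membered ring, we meet C3, S4, O6, C2 and C1, and the formal charges are gone from the drawing.

Three things stay open on the board: where the transition state lies, how high it stands, and how far the bond changes have come there. We fix our terms now. Energies are given in electronic energy at B3LYP-D3(BJ)/def2-SVP in the gas phase and a barrier is counted from the complex of the two partners, unless something else is named. The bond orders are of Wiberg's kind, in the IAO basis.

Where on the path does the transition state lie? The transition state is reached at 36% of the stretch of the path in which the bonds change. Our eyes go to C3 and C1, and to O6 and C2: once 36% of the stretch of the path in which the bonds change lies behind, the electronic energy at B3LYP-D3(BJ)/def2-SVP in the gas phase has come to 25.2 kcal/mol above the complex of the two partners; C3-C1 measures 2.16 Å (bond order 0.36), O6-C2 measures 2.19 Å (0.28). In the optimised structure the reacting atoms form a ring of five atoms, and the arrangement is s-trans, with the oxygen of the carbonyl group on C3 on the side of its bond to C3 away from the double bond C3-S4.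

How high is the climb? It comes out as a 25.2 kcal/mol barrier at B3LYP-D3(BJ)/def2-SVP in the gas phase, in electronic energy, above the complex of the two partners. Beside it stands a 31.3 kcal/mol barrier at ωB97M-V/def2-TZVP//B3LYP-D3(BJ)/def2-SVP in the gas phase, in electronic energy, above the complex of the two partners.

How far have the bond changes come at the transition state? Judged by how far the bond changes have come at the transition state, 31% on average (under 40% early, over 60% late), the transition state is early; the per cent of the stretch says where it lies on the way, which is another measure. The path has a single stage.

Then we look again at C3 and C1, and at O6 and C2: once 74% of the stretch of the path in which the bonds change lies behind, the electronic energy at B3LYP-D3(BJ)/def2-SVP in the gas phase has come to 3.9 kcal/mol below the complex of the two partners; C3-C1 measures 1.74 Å (bond order 0.86), O6-C2 measures 1.77 Å (0.76). The point at 74% of that stretch is not the path's end: its energy stands 46.9 kcal/mol above the minimum at the product end of the path. The calculation gives a -50.8 kcal/mol reaction energy at B3LYP-D3(BJ)/def2-SVP in the gas phase, in electronic energy, between the minima at the two ends of the path. The def2-SVP basis is too small for the bonds of oxidised sulfur. With the geometries unchanged, a better level, ωB97M-V/def2-TZVP, gives this step a reaction energy of -43.8 kcal/mol.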